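`C[S@@:5](=[O:7])[C:6](C)(C(C#N)C#N)[CH3:3]`

Note to self, groups at the reacting atoms go down first. S5 carries a methyl group and O7. Its neighbour C6 carries an unlabelled methyl group, the methyl carbon C3 and a carbon bearing two cyano groups and one hydrogen. H3 is one of the three hydrogens on C3. The whole step as drawn: `C[S@@:5](=[O:7])[C:6](C)(C(C#N)C#N)[CH3:3]>>C[S:5][OH:7].C[C:6](C(C#N)C#N)=[CH2:3]`. As drawn, from left to right, this step is a sulfoxide syn elimination. The left side is one molecule, the sulfoxide `C[S@@:5](=[O:7])[C:6](C)([CH3:3])C(C#N)C#N`, with a stereocentre drawn at S5. The right side is two molecules. One is methanesulfenic acid, `C[S:5][OH:7]`, where S5 has its methyl group and O7, and O7 has the former H3. The other is the alkene `[CH2:3]=[C:6](C)C(C#N)C#N`, where C3 is the methylene end and C6 bears the methyl group and the carbon with the two cyano groups. New on the product side is H3-O7. Gone are H3-C3 and C6-S5. C3-C6 rises to a double bond. The sulfur-oxygen bond is drawn double in the sulfoxide and single in the acid. S5 and C6 now belong to separate molecules, and H3 has passed from carbon to oxygen. By reaction energy is meant the difference between the separate, relaxed molecules of the two sides; the comparison is of electronic energies in the gas phase; the two levels differ in how the energy is computed, not in the structures: the geometries are those of B3LYP-D3(BJ)/def2-SVP. At B3LYP-D3(BJ)/def2-SVP this step's reaction energy is 14.9 kcal/mol; at ωB97M-V/def2-TZVP it is 19.1 kcal/mol: the reaction energy shifts by +4.2 kcal/mol. For this class (121 counted steps), the shift has its median at +6.0 kcal/mol; +4.6 kcal/mol to +7.3 kcal/mol holds eight of ten; this step is among those counted and lies under that span. For a further step in this class, add 6.0 kcal/mol to its reaction energy at B3LYP-D3(BJ)/def2-SVP to estimate the one at ωB97M-V/def2-TZVP, with a margin of 1.4 kcal/mol, as far as that span reaches from the median; such a margin covers the move from one level to the other and says nothing of the error left at the second. This step by the rule: 14.9 kcal/mol plus 6.0 kcal/mol comes to 20.9 kcal/mol, against 19.1 kcal/mol at ωB97M-V/def2-TZVP, a gap of 1.8 kcal/mol, outside the margin; the rule aside, 4.2 kcal/mol separates the value at B3LYP-D3(BJ)/def2-SVP from the value at ωB97M-V/def2-TZVP.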